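`C(#CCn1[c:7]([cH:9]c(=O)n(c1=O)Cc1nc2ccc(cc2cc1)F)N1CCC[C@H](C1)N)C.[CH3:1]`

How high a barrier separates a methyl radical from the ring carbon C9 of this substrate? The step as drawn is `C(#CCn1[c:7]([cH:9]c(=O)n(c1=O)Cc1nc2ccc(cc2cc1)F)N1CCC[C@H](C1)N)C.[CH3:1]>>C1C[C@@H](N)CN([C:7]2N(CC#CC)C(N(Cc3ccc4cc(ccc4n3)F)C(=O)[C@@H:9]2[CH3:1])=O)C1`. The change drawn is an attack of a small carbon radical on a carbon of a six-membered aromatic ring. C9 carries one hydrogen and is bonded to C7 and to a ring carbonyl carbon. C7 carries the nitrogen of a saturated ring and is also bonded to the ring nitrogen that bears the butynyl group. That saturated ring has six members and carries a primary amino group. The other ring nitrogen bears a methylene group joined to a fluoroquinoline. One bond forms, C9-C1, between the ring carbon and the methyl carbon, and no bond breaks. C7-C9 becomes a single bond, and in the product C7 carries the unpaired electron. How long is the forming bond at the saddle point, and how does C7-C9 look there? The calculation returns a C9-C1 separation of 2.20 Å at the transition state and C7-C9 measuring 1.38 Å at the saddle. Set beside these are C7-C9 measuring 1.35 Å at the start of the path, C7-C9 measuring 1.49 Å at the path's product end and C9-C1 measuring 1.54 Å at the path's end. What, then, does the step cost, and where does its energy finish? For the energies, values are gas-phase free energy (298 K, 1 atm, low modes after Grimme), counted from the separated molecules. Behind the geometries and energies stands a neural network potential named OrbMol v2. The methyl radical faces a 17.4 kcal/mol barrier at C9. For the two sides of the drawn equation, the computation finds a -10.8 kcal/mol reaction energy, between the separated, relaxed molecules of the two sides. The path was followed from one initial conformer. The potential approximates ωB97M-V/def2-TZVPD. The energy of the separated reactants was raised by four tenths of a kcal/mol, a correction fitted to DFT on like steps.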